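`C[CH:5](C[C:3](N)=[O:9])[CH:7]=O`

Two bonds have to be made, C3-C5 and C7-O9, and one has to be given up: C5-C7 breaks. The starting molecule is `C[CH:5](C[C:3](N)=[O:9])[CH:7]=O`, and what comes out of the step is `C[CH:5]1C[C:3]1(N)[O:9][CH:7]=O`.

What do these changes amount to? In the reactant C5 carries a methyl group, the aldehyde carbon C7 and a methylene group that leads on to the amide carbon C3. The aldehyde group leaves C5 and is taken up by the amide oxygen O9, which turns it into a formate ester. C5 is joined to C3 in exchange, and C3-O9 drops to a single bond. C5, the methylene carbon and C3 then make up a three-membered ring in the product, with the amino group and the formate oxygen both on C3.

Which atoms are involved at the saddle point? C3, C5, C7 and O9 are the reacting atoms, and there they form a ring of four atoms.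

At which level were the structures found? The saddle point and the minima on both sides of it were optimised at B3LYP-D3(BJ)/def2-SVP; the two other levels are single points on those structures. As for the convention, barriers are counted from the minimum at the reactant end of the path; unless something else is named they are given in electronic energy, in the gas phase, at B3LYP-D3(BJ)/def2-SVP.

Two questions are now open. How does the barrier of this step differ at the other levels? And how high is it at each of them?

The same functional and basis set with the dispersion term left out come up before the other level: set against B3LYP-D3(BJ)/def2-SVP, B3LYP/def2-SVP//B3LYP-D3(BJ)/def2-SVP moves the barrier, counted from the minimum at the reactant end of the path, by 0.8 kcal/mol, which counts as about the same, both in electronic energy in the gas phase.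

Then the level with the other functional and the other basis set: set against B3LYP-D3(BJ)/def2-SVP, M06-2X/def2-TZVP//B3LYP-D3(BJ)/def2-SVP lowers the barrier, counted from the minimum at the reactant end of the path, by 1.5 kcal/mol, both in electronic energy in the gas phase.

What remains is the height of the barrier itself, level by level in that same order: keeping the structures of the saddle point and of the minima on both sides as B3LYP-D3(BJ)/def2-SVP gave them, the barrier in electronic energy above the minimum at the reactant end of the path in the gas phase is 71.6 kcal/mol at B3LYP-D3(BJ)/def2-SVP, 72.5 kcal/mol at B3LYP/def2-SVP and 70.1 kcal/mol at M06-2X/def2-TZVP.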